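`C[C@@:2]1([C:7](=O)c2c(F)c(F)c(F)c(F)c2F)[CH:9]=[CH:1][CH:5]=[CH:4]1`

Look for two bonds by their atom labels, the C7-C9 bond that has to be made and the C7-C2 bond that has to be broken, in the reaction as drawn: `C[C@@:2]1([C:7](=O)c2c(F)c(F)c(F)c(F)c2F)[CH:9]=[CH:1][CH:5]=[CH:4]1>>C[C:2]1=[CH:4][CH:5]=[CH:1][C@H:9]1[C:7](=O)c1c(F)c(F)c(F)c(F)c1F`. As drawn, from left to right, this step is a [1,5]-sigmatropic shift of an acyl group around a cyclopentadiene ring.

What is the reactant? You have a five-membered carbon ring, C2, C9, C1, C5 and C4, and C2 is its one saturated ring atom. C2 has four carbon neighbours: a methyl group, the ring atoms C9 and C4, and C7. What is C7? It is the carbon of a ketone, doubly bonded to oxygen, and its remaining neighbour is a benzene ring with fluorine on all five open positions. Now read the ring of the reactant. C9-C1 and C5-C4 are its double bonds, and the single bond C1-C5 joins them. C9, C1, C5 and C4 each bear one hydrogen.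

What changes at the acyl carbon? C7-C2 breaks and C7-C9 forms, with C9 the ring neighbour of C2. The oxygen and the fluorinated ring stay on C7 in reactant and product alike. Which ring bonds change as well? Four of them, and you can read each one from the drawings. C2-C4 rises to a double bond, and C1-C5 rises to a double bond. C9-C1 drops to a single bond, and C5-C4 drops to a single bond.

What is new in the product? C9 is now the saturated ring atom, and it bears its hydrogen and the acyl group. C2 bears the methyl group and is now a doubly bonded ring carbon. The ring's double bonds are C2-C4 and C1-C5. No atom enters or leaves, so reactant and product are isomers.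

B3LYP-D3(BJ)/def2-SVP for energies, geometries and harmonic frequencies alike, an ideal gas at 298.15 K and 1 atm; in this class one molecule passes through the saddle point, and barriers count from the reactant at its lowest located minimum. The Gibbs free energy of activation is the electronic barrier plus the changes in zero-point energy and thermal enthalpy, plus the entropy term, which is minus the temperature times the change in entropy. In electronic energy 18.1 kcal/mol, in free energy 18.0 kcal/mol: this reaction's correction comes to -0.1 kcal/mol. Four in five of 145 counted reactions of the class show a correction from -1.4 kcal/mol to +0.1 kcal/mol, median -0.6 kcal/mol; here it lies inside that range. For a further reaction of the class: its electronic barrier less 0.6 kcal/mol, margin 0.8 kcal/mol: enough in at least four of five counted reactions. For this reaction the median correction gives 17.5 kcal/mol, the computed barrier 18.0 kcal/mol: a gap of 0.5 kcal/mol, inside the margin.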